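`CCC(=O)[N-:6][N+:2](C)=[CH2:1].N#CC[C:5]#[CH:9]>>CCC(=O)[N:6]1[N:2](C)[CH2:1][CH:9]=[C:5]1CC#N`

`C[N+:2](=[CH2:1])[N-:6]C(=O)C(F)(F)F.N#CC[C:5]#[CH:9]>>C[N:2]1[CH2:1][CH:9]=[C:5](CC#N)[N:6]1C(=O)C(F)(F)F`

The pair shown is made of two reactions of a single class: each time, from left to right as drawn, a 1,3-dipolar cycloaddition of an azomethine imine to an alkyne.

The single change between the two structures lies in the acyl group of the azomethine imine: the ethyl member carries an ethyl group at the position where the trifluoromethyl member carries a trifluoromethyl group. On the left-hand side of each reaction stand two molecules. One is the open-chain azomethine imine, in which the methylene carbon C1 is double-bonded to N2, N2 bears a methyl group and a formal positive charge, and N6, with a formal negative charge, is bonded to N2 and to a carbonyl carbon. The other, common to both members, is a terminal alkyne: C9 bears a hydrogen atom, C5 bears a cyanomethyl group, and a triple bond joins the two. On the right-hand side of each reaction stands one molecule, a neutral five-membered ring of N6, N2, C1, C9 and C5. Two new bonds close this ring: C1-C9 forms and N6-C5 forms. C1-N2 drops to a single bond, and C9-C5 appears as a double bond in the ring. The formal charges on N2 and N6 are gone, and every pair of atoms bonded on the left-hand side remains bonded on the right-hand side. The changed group stands further off from the atoms whose bonds change: on both sides of each reaction it is attached to the carbonyl carbon, and that carbon is attached to N6.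

The four numbers rest on the structures optimised at B3LYP-D3(BJ)/def2-SVP; the four reaction energies are electronic energies, computed for the gas phase; a reaction energy is, for both members, the difference between the separate, relaxed molecules of the two sides, left-hand side subtracted from right-hand side; a difference of 1.0 kcal/mol or less is too close to call; above that, the lower reaction energy is the more negative or less positive one.

For the reaction energy at B3LYP-D3(BJ)/def2-SVP the calculation returns -69.3 kcal/mol for the ethyl member and -63.9 kcal/mol for the trifluoromethyl member, so that the ethyl member lies 5.4 kcal/mol lower.

The ethyl member has a reaction energy of -60.8 kcal/mol at B3LYP-D3(BJ)/def2-TZVP, the trifluoromethyl member one of -54.5 kcal/mol: a difference of 6.3 kcal/mol, and the ethyl member lies lower.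

Subtracting the ethyl member's reaction energy from the trifluoromethyl member's gives the energy of a formal exchange: the trifluoromethyl member's reaction forwards, the ethyl member's backwards.

As the level changes, the ethyl member's reaction energy shifts by +8.5 kcal/mol, the trifluoromethyl member's by +9.4 kcal/mol; the difference was +5.4 kcal/mol and becomes +6.3 kcal/mol: a change of 0.9 kcal/mol.

Within the class (263 counted pairs from 257 reactions), the median shift of a reaction energy is 9.1 kcal/mol in size, the median change of a difference 0.4 kcal/mol; eight in ten differences change by 0.8 kcal/mol or less; a lower member is named at B3LYP-D3(BJ)/def2-SVP in 197 pairs; at B3LYP-D3(BJ)/def2-TZVP that member stays lower in 189, gives way in none, and the call is too close in 8; this pair is one of the pairs counted for the class.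

For one more pair from the class, the difference at B3LYP-D3(BJ)/def2-SVP serves as the estimate at B3LYP-D3(BJ)/def2-TZVP, to within 0.8 kcal/mol eight times out of ten; the lower member stays the lower in 189 of 197 pairs that can be ranked; single reaction energies are shifted at least twice as much, 9.1 kcal/mol against 0.4 kcal/mol in the median; the accuracy of either level is not what these counts test.

This pair's own difference changes by 0.9 kcal/mol between the two settings, outside the rule's 0.8 kcal/mol; the ethyl member stays the lower member, at B3LYP-D3(BJ)/def2-SVP and at B3LYP-D3(BJ)/def2-TZVP.

How often such an estimate holds was counted on some computed cases of the class; for further cases it may hold less often.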